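Which groups sit on and next to the reacting atoms in `C[C:8](=[O:2])[CH-:5][N+:6]#[C:1]c1ccccn1>>C[c:8]1[o:2][c:1](-c2ccccn2)[n:6][cH:5]1`?

The step drawn here, read from left to right, is a ring closure of a C-acyl nitrile ylide to an oxazole.

On the left, C8 is a carbonyl carbon: it carries a methyl group, a double bond to O2 and a single bond to C5. C5 carries one hydrogen and the formal negative charge, and it is bonded to N6. N6 carries the formal positive charge and is joined by a triple bond to C1. C1 carries a pyridine ring, bonded through the ring carbon next to the pyridine nitrogen. The atoms O2, C8, C5, N6 and C1 form an open chain, with O2 and C1 at its two ends.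

What stands on the right? It is an oxazole, `C[c:8]1[cH:5][n:6][c:1](-c2ccccn2)[o:2]1`, a neutral molecule with a five-membered ring of O2, C1, N6, C5 and C8.

Which bonds differ between the two sides? C1-O2 forms and closes the ring; it is the one new bond, and no bond is gone. C8-O2 drops to a single bond. C5-C8 gains double-bond character. C1-N6, a triple bond on the left, is a ring bond of the oxazole on the right.

The geometries come from B3LYP-D3(BJ)/def2-SVP and stay the same at both levels; each reaction energy is taken between the reactant and the product, each at its lowest located minimum; all energies are electronic energies in the gas phase.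

This step's reaction energy is -40.8 kcal/mol at B3LYP-D3(BJ)/def2-SVP and -49.1 kcal/mol at ωB97M-V/def2-TZVP; that is a shift of -8.3 kcal/mol.

Among the 54 steps counted for this class, the same change of level shifts the reaction energy by -7.9 kcal/mol in the median, by -8.7 kcal/mol to -6.6 kcal/mol in eight of ten; among those counted, this step lies inside that span.

For a further step in this class, the estimate of the reaction energy at ωB97M-V/def2-TZVP is the value at B3LYP-D3(BJ)/def2-SVP less 7.9 kcal/mol, with a margin of 1.3 kcal/mol, as far as that span reaches from the median; that margin is on the change of level alone.

On this step: -40.8 kcal/mol less 7.9 kcal/mol gives -48.7 kcal/mol, where ωB97M-V/def2-TZVP gives -49.1 kcal/mol, a gap of 0.4 kcal/mol, inside the margin; if the 7.9 kcal/mol is left out, the gap comes to 8.3 kcal/mol.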